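Two bonds have to break in `C[C:3]1=[C:6](F)[CH2:7][O:5][S@:2](=O)[CH2:4]1>>C[C:3]([C:6](F)=[CH2:7])=[CH2:4].O=[S:2]=[O:5]`: C4-S2 and C7-O5. No pair of atoms without a bond on the left gains one on the right.

I read the ring on the left. C3, C6, C7, O5, S2 and C4 make a ring of six atoms. C3 carries the methyl group, C6 carries the fluorine, and S2 carries an oxygen outside the ring. I cut the two bonds and follow the electrons' bookkeeping. C4-C3 rises to a double bond. C6-C7 rises to a double bond. C3-C6 drops to a single bond. O5-S2 rises to a double bond. S2 leaves with O5 and its other oxygen as `O=S=O`. The carbons C4, C3, C6 and C7 stay joined as the diene `C=C(C)C(=C)F`.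

As drawn, from left to right, this step is a retro-hetero-Diels-Alder loss of sulfur dioxide from a sultine to a diene.

At the saddle point the reacting atoms form a ring of six atoms, exo. That saddle point and the minima on both sides were optimised at B3LYP-D3(BJ)/def2-SVP. Every other level here is a single point on those geometries.

How high is this saddle point? How much does the number depend on the level? What does the whole step cost?

Unless something else is named, barriers are counted from the reactant at its lowest located minimum and given in electronic energy, in the gas phase, at B3LYP-D3(BJ)/def2-SVP.

I take the shifts now, and I start with the level that keeps the basis set of the geometry. Set against B3LYP-D3(BJ)/def2-SVP, PBE0-D3(BJ)/def2-SVP//B3LYP-D3(BJ)/def2-SVP raises the barrier, counted from the reactant at its lowest located minimum, by 5.8 kcal/mol; both barriers are in electronic energy in the gas phase. Now I change the basis set as well. Set against B3LYP-D3(BJ)/def2-SVP, PBE0-D3(BJ)/def2-TZVP//B3LYP-D3(BJ)/def2-SVP raises the barrier, counted from the reactant at its lowest located minimum, by 1.7 kcal/mol; both barriers are in electronic energy in the gas phase.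

With the shifts settled, I write down the barriers themselves, starting from the geometry's own level. Keeping the structures of the saddle point and of the minima on both sides as B3LYP-D3(BJ)/def2-SVP gave them, the barrier in electronic energy above the reactant at its lowest located minimum in the gas phase is 22.2 kcal/mol at B3LYP-D3(BJ)/def2-SVP, 28.0 kcal/mol at PBE0-D3(BJ)/def2-SVP and 23.9 kcal/mol at PBE0-D3(BJ)/def2-TZVP.

One question is left, the balance from end to end. I write it down in the same order. The list opens with a reaction energy of 13.7 kcal/mol in electronic energy between the separate, relaxed molecules of the two sides at B3LYP-D3(BJ)/def2-SVP in the gas phase. Beside it stands a reaction energy of 21.3 kcal/mol in electronic energy between the separate, relaxed molecules of the two sides at PBE0-D3(BJ)/def2-SVP//B3LYP-D3(BJ)/def2-SVP in the gas phase. The third entry is a reaction energy of 12.1 kcal/mol in electronic energy between the separate, relaxed molecules of the two sides at PBE0-D3(BJ)/def2-TZVP//B3LYP-D3(BJ)/def2-SVP in the gas phase. Outside that comparison, ωB97M-V/def2-TZVP, which benchmarks usually find more accurate, gives this step a reaction energy of +7.3 kcal/mol on the same geometries.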